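`[H]/N=[CH:1]/[O:9][CH2:3][NH2:8]`

Student: If a paper quotes a barrier for this fragmentation, how does that number differ from one level of theory to another?

Tutor: Begin with the ring of four atoms in which the bonds change: C1, O9, C3 and N8. In the reactant `[H]/N=[CH:1]/[O:9][CH2:3][NH2:8]` three of the four sides are already bonds as drawn, namely C1-O9, C3-O9 and C3-N8. The fourth side, between the amino nitrogen N8 and the imine carbon C1, is open. At the saddle point the reacting atoms make up this four-membered ring. Around it, N8-C1 forms, C1-O9 breaks and C3-N8 breaks, while C3-O9 rises to a double bond. The amino group has then moved from the methylene carbon to the imine carbon, and two molecules leave: `C=O` and `[H]/N=C/N`.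

That is what the drawings tell us. What they leave open are two questions. How high is the saddle point above the reactant? And how does the answer differ when the energy is taken at another level on the same structures?

To speak about energies we need a convention: unless something else is named, an energy here is an electronic energy at B3LYP-D3(BJ)/def2-SVP in the gas phase, and a barrier is counted from the minimum at the reactant end of the path. The saddle point and the minima on both sides of it were optimised at that level, and every other level named below is a single point on those structures.

For the climb itself, the calculation finds a barrier in electronic energy above the minimum at the reactant end of the path at B3LYP-D3(BJ)/def2-SVP in the gas phase that comes to 50.3 kcal/mol. For the two ends of the path it finds a reaction energy of 3.4 kcal/mol in electronic energy between the minima at the two ends of the path at B3LYP-D3(BJ)/def2-SVP in the gas phase.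

Now turn to the closest relative among the other levels. It yields a barrier in electronic energy above the minimum at the reactant end of the path at B3LYP/def2-SVP//B3LYP-D3(BJ)/def2-SVP in the gas phase that comes to 50.9 kcal/mol. As for the size of this change, at B3LYP-D3(BJ)/def2-SVP, in electronic energy, the D3(BJ) dispersion term moves the barrier, counted from the minimum at the reactant end of the path, by 0.6 kcal/mol, which counts as about the same.

Next come the two levels with the other basis set. One of them yields a barrier in electronic energy above the minimum at the reactant end of the path at M06-2X/def2-TZVP//B3LYP-D3(BJ)/def2-SVP in the gas phase that comes to 50.8 kcal/mol, along with a reaction energy of 7.7 kcal/mol in electronic energy between the minima at the two ends of the path at M06-2X/def2-TZVP//B3LYP-D3(BJ)/def2-SVP in the gas phase. Against the level of the geometry, going from B3LYP-D3(BJ)/def2-SVP to M06-2X/def2-TZVP//B3LYP-D3(BJ)/def2-SVP, in electronic energy in the gas phase, moves the barrier, counted from the minimum at the reactant end of the path, by 0.5 kcal/mol, which counts as about the same.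

The remaining level puts the step at a barrier in electronic energy above the minimum at the reactant end of the path at ωB97M-V/def2-TZVP//B3LYP-D3(BJ)/def2-SVP in the gas phase that comes to 49.5 kcal/mol, with a reaction energy of 5.9 kcal/mol in electronic energy between the minima at the two ends of the path at ωB97M-V/def2-TZVP//B3LYP-D3(BJ)/def2-SVP in the gas phase. Here, going from B3LYP-D3(BJ)/def2-SVP to ωB97M-V/def2-TZVP//B3LYP-D3(BJ)/def2-SVP, in electronic energy in the gas phase, moves the barrier, counted from the minimum at the reactant end of the path, by 0.8 kcal/mol, which counts as about the same.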